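What bonds have to be made and broken in `C[N+:4]([C-:6](c1ccncc1)[CH:1]=[CH2:5])=[CH2:8]>>C[N:4]1[C:6](c2ccncc2)=[CH:1][CH2:5][CH2:8]1`? One new bond is plain from the drawing: C8-C5 forms, joining the methylene end on N4 to the methylene end of the vinyl group. Nothing is severed outright as drawn, yet the bonding around that new link is rearranged: N4-C8 drops to a single bond, C1-C5 drops to a single bond, and C6-C1 rises to a double bond. The reactant carries a formal positive charge on N4 and a formal negative charge on C6, and the product carries neither. The pyridine ring stays on C6 and the methyl group stays on N4 from start to finish. The drawn product has a five-membered ring.

As drawn, from left to right, this step is a 1,5-electrocyclisation of a C-vinyl azomethine ylide.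

A careful reader now has two things to ask. How high is the saddle point on the way to that ring? And before any figure is accepted, what exactly does that figure count, and from which structure?

Barriers are counted from the reactant at its lowest located minimum; unless something else is named they are given in electronic energy, in the gas phase, at ωB97M-V/def2-TZVP//B3LYP-D3(BJ)/def2-SVP. Under that convention, the calculation arrives at a barrier in electronic energy above the reactant at its lowest located minimum at ωB97M-V/def2-TZVP//B3LYP-D3(BJ)/def2-SVP in the gas phase that comes to 9.1 kcal/mol.

Does that figure stand alone, or do other methods applied to the same structures return something else? Here they are side by side: keeping the structures of the saddle point and of the minima on both sides as B3LYP-D3(BJ)/def2-SVP gave them, the barrier in electronic energy above the reactant at its lowest located minimum in the gas phase is 10.8 kcal/mol at B3LYP-D3(BJ)/def2-SVP, 11.0 kcal/mol at M06-2X/6-311+G(d,p), 9.9 kcal/mol at ωB97X-D/def2-SVP, 10.4 kcal/mol at ωB97X-D/def2-TZVP and 9.1 kcal/mol at ωB97M-V/def2-TZVP.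

One more check remains, against the method that supplied the geometries in the first place. What does each alternative do to the number when it is set beside that reference?

Taking them one at a time, in electronic energy in the gas phase, the change from B3LYP-D3(BJ)/def2-SVP to M06-2X/6-311+G(d,p)//B3LYP-D3(BJ)/def2-SVP moves the barrier, counted from the reactant at its lowest located minimum, by 0.2 kcal/mol, which counts as about the same.

Next, in electronic energy in the gas phase, the change from B3LYP-D3(BJ)/def2-SVP to ωB97X-D/def2-SVP//B3LYP-D3(BJ)/def2-SVP moves the barrier, counted from the reactant at its lowest located minimum, by 0.9 kcal/mol, which counts as about the same.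

Then, in electronic energy in the gas phase, the change from B3LYP-D3(BJ)/def2-SVP to ωB97X-D/def2-TZVP//B3LYP-D3(BJ)/def2-SVP moves the barrier, counted from the reactant at its lowest located minimum, by 0.4 kcal/mol, which counts as about the same.

That leaves the last thing to be known: where does the step lead once the ring has closed?

The path shows a reaction energy in electronic energy between the minima at the two ends of the path at B3LYP-D3(BJ)/def2-SVP in the gas phase that comes to -40.0 kcal/mol.

The step has a reaction energy in electronic energy between the minima at the two ends of the path at ωB97M-V/def2-TZVP//B3LYP-D3(BJ)/def2-SVP in the gas phase that comes to -47.6 kcal/mol.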